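The forecaster thought of the thioester on seeing `O=C(SCc1ccccc1)/[CH:9]=[CH:8]/c1c(ccc(OC)c1)OC.[CH:1]1=[CH:5]C[CH:6]=[CH:3]1>>c1c(cc([C@@H:8]2[C@@H:9](C(=O)SCc3ccccc3)[C@H:5]3[CH:1]=[CH:3][C@@H:6]2C3)c(OC)c1)OC`. In kind, the step is a Diels-Alder reaction. The forecaster was shown the drawings, the changing bonds, the method and the questions, and no number.

A forecast of the barrier needs a view of the alkene between C8 and C9. The forecaster argued that sulfur donates less into the carbonyl than the oxygen of an ordinary ester. It concluded that the thioester would be a good acceptor and would activate the alkene toward the electron-rich diene. The forecaster reasoned that the dimethoxyphenyl ring on C8 would work the other way by donating electron density into the alkene. It expected the conjugation of that ring with the alkene to be partly lost on pyramidalization. The ortho methoxy group should also hinder C8. The forecaster concluded that this alkene should react less readily than a simple acrylate.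

From what is the barrier counted? The forecaster assumed that dispersion and aryl contacts would hold the stacked partners together. It reasoned that this arrangement should lie below the separated partners. It expected the barrier counted from there to be larger than the apparent one. From this it guessed one figure in electronic energy.

And how long should the two new bonds be at the transition state? The forecaster reasoned that the thioester would polarize the alkene and make C8 the electrophilic terminus. That should normally make C8-C6 the shorter, more advanced bond. The forecaster argued that the aryl group would counter this in two ways. The ring should hinder C8, and it could stabilize developing character at that benzylic carbon. Such stabilization would favour bonding at C9. The forecaster expected only a mildly asynchronous transition state, with C8-C6 the shorter of the two distances.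

The source of both geometries and energies is OrbMol v2 (a neural network potential). The potential was trained to match ωB97M-V/def2-TZVPD. Energies and geometries both include a correction from a small network taught on similar steps at the potential's target DFT level. Before any height can be read, one convention has to stand: energies are gas-phase electronic energy, counted from the complex of the two partners.

How high is the step? The computation returns an activation barrier of 17.7 kcal/mol. The blind guess of 21.0 kcal/mol for the barrier was 3.3 kcal/mol too high. What of the energy across the whole step? The step carries a reaction energy of -19.8 kcal/mol between the path's two minima. The start is one located arrangement of the partners, in one conformer, which need not be the lowest.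

What must change can be read off the drawing. C8-C6 and C9-C5 form. C8-C9, C6-C3 and C1-C5 each drop to a single bond, and C3-C1 turns into a double bond. How far has each bond come at the saddle point? GFN2-xTB provided charges and Wiberg bond orders. Within the cyclopentadiene the calculation finds C6-C3 with a bond order of 1.43 at the transition state, C1-C5 with a bond order of 1.48 and C3-C1 with a bond order of 1.40. Within the alkene of the substrate sits C8-C9 with a bond order of 1.39. The two new bonds appear as C8-C6 with a bond order of 0.38 and C9-C5 with a bond order of 0.27.

What remains is distance. For scale, the two new bonds show C8-C6 of length 1.57 Å at the product end of the path and a C9-C5 distance of 1.57 Å at the end of the path. Against that scale stands a C8-C6 distance of 2.09 Å at the transition state. The forecast of 2.18 Å for C8-C6 turned out 0.09 Å too long. Its partner bond shows C9-C5 at 2.30 Å at the saddle point. The guess of 2.29 Å for C9-C5 proved 0.01 Å too short. The carbonyl group on the alkene lies under the diene (endo), and the other approach is not told here.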